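We write the step on the board and look at it for a moment: `COC(=O)C[C:1]#[N+:5][S-:7].C/[CH:3]=[CH:4]/C=O>>COC(=O)C[C:1]1=[N:5][S:7][C@@H:3](C)[C@@H:4]1C=O`. The forecaster pictured a linear dipole at first sight. It reasoned that the negative charge sat on sulfur and that the electrophilic character sat on the nitrile carbon.

As drawn, from left to right, this step is a 1,3-dipolar cycloaddition of a nitrile sulfide to an alkene. Partner A is `COC(=O)C[C:1]#[N+:5][S-:7]`, which bears C1, N5 and S7, and partner B is `C/[CH:3]=[CH:4]/C=O`, which bears C3 and C4.

Let us read the drawings slowly before any number appears. C1 carries a methylene group, and that methylene carries the ester group. N5 stands between C1 and S7. C3 carries the methyl group, and C4 carries the aldehyde. Two bonds form, C1-C4 and S7-C3. C1-N5 drops to a double bond, and C4-C3 drops to a single bond. The product as drawn holds a five-membered ring.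

Now we go back to the forecaster and stay with its reasoning for a while. The forecaster judged the enal an electron-poor alkene, and it reasoned that conjugation with the aldehyde would make C3 the most electrophilic carbon. It reasoned that sulfur was the nucleophilic end of the dipole. The forecaster thought that a sulfur-carbon bond was long by nature. It expected S7-C3 to stand at the longer distance of the two forming bonds, and it expected C1-C4 to stand at the shorter one. It expected both to be stretched well beyond their final lengths, and it expected C1-N5 and C4-C3 to stay close to their reactant geometry. The forecaster concluded that the transition state would be early. The forecaster thought nitrile sulfides reactive and short-lived, and it reasoned that such a dipole should meet an activated alkene with a low barrier above the separated molecules. It argued that the s-trans path would keep conjugation with the aldehyde, and it reasoned that this would help hold the barrier down.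

Now we turn to the calculation, and we begin with the energies. Energies are given in electronic energy at PBE0-D3(BJ)/def2-TZVP//B3LYP-D3(BJ)/def2-SVP in the gas phase, unless something else is named, and a barrier is counted from the separated molecules. The closed ring stands at the far end of the path, with a reaction energy in electronic energy between the separate, relaxed molecules of the two sides at PBE0-D3(BJ)/def2-TZVP//B3LYP-D3(BJ)/def2-SVP in the gas phase that comes to -49.0 kcal/mol. We ask how high the saddle point stands, and the first answer is a barrier of 9.8 kcal/mol in electronic energy above the complex of the two partners at PBE0-D3(BJ)/def2-TZVP//B3LYP-D3(BJ)/def2-SVP in the gas phase. Keeping the structures of the saddle point and of the minima on both sides as B3LYP-D3(BJ)/def2-SVP gave them, the barrier in electronic energy above the separated molecules in the gas phase is 2.3 kcal/mol at M06-2X/6-31G(d), 4.5 kcal/mol at M06-2X/def2-TZVP and 0.9 kcal/mol at PBE0-D3(BJ)/def2-TZVP. The blind forecast of 11.0 kcal/mol for the barrier in electronic energy above the separated molecules at PBE0-D3(BJ)/def2-TZVP//B3LYP-D3(BJ)/def2-SVP in the gas phase lies 10.1 kcal/mol over the calculated value.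

What does each molecule pay to reach that point? Pulling the two into their saddle-point shapes has a price: the electronic distortion energy of partner A at B3LYP-D3(BJ)/def2-SVP in the gas phase, 16.0 kcal/mol, is larger than that of partner B, 7.7 kcal/mol. Against those costs stands an electronic interaction energy of -25.2 kcal/mol between the two distorted partners at the transition state at B3LYP-D3(BJ)/def2-SVP in the gas phase.

Now the lengths, one bond at a time, on the board beside the drawing. The optimised structure has C1-C4 at 2.27 Å at the transition state. The forecast of 2.30 Å for C1-C4 is 0.03 Å longer than the calculated value and counts as a hit. On the sulfur side we find S7-C3 at 2.57 Å. The forecast of 2.45 Å for S7-C3 is 0.12 Å shorter than the calculated value and counts as a hit. In the finished ring the path ends with C1-C4 at 1.53 Å at the product end of the path and S7-C3 at 1.87 Å.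

We need two more kinds of quantity for the saddle point. By bond order is meant the Wiberg bond order in the IAO basis, by charge the IAO charge, at B3LYP-D3(BJ)/def2-SVP. We follow the charge between the molecules: partner A has given up 0.12 e of charge at the transition state, and partner B has taken up 0.12 e of charge at the transition state. Two values mark the sulfur atom, -0.14 e on S7 at the reactant end of the path and 0.04 e on S7 at the transition state.

How far have the bonds come? The bond order of C1-C4 at the transition state, 0.25, is smaller than that of S7-C3, 0.35. The other two bonds that change show a C1-N5 bond order of 2.21 at the transition state and a C4-C3 bond order of 1.48. Counted as progress, C1-C4 has made 26% of its change in bond order, and S7-C3 has made 36% of its change in bond order. On average the two forming bonds stand at 31% of their change in bond order, and the calculation adds a synchronicity of 0.85 at the transition state. Along the path the bonds change in one stage. The blind forecast that the transition state would be early holds: this is an early transition state.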